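The methyl member is drawn as `C/[N+:3]([CH2-:9])=[CH:2]/C.N#CC[CH:6]=[CH2:8]>>C[N:3]1[CH2:9][CH2:8][C@H:6](CC#N)[C@H:2]1C`, and the acetyl member as `C/[N+:3]([CH2-:9])=[CH:2]/[C:4](C)=O.N#CC[CH:6]=[CH2:8]>>C[N:3]1[CH2:9][CH2:8][C@@H:6](CC#N)[C@@H:2]1[C:4](C)=O`.

The pair shown is made of two reactions of a single class: each time, from left to right as drawn, a 1,3-dipolar cycloaddition of an azomethine ylide to an alkene.

Both members start from the same alkene, in which C6 and C8 are joined by a double bond and C6 carries the cyanomethyl group. In both, the left-hand side holds this alkene beside an azomethine ylide whose chain runs C9, N3, C2, with a positive formal charge on N3 and a negative one on C9. The right-hand side of each reaction is one neutral molecule holding a ring of five atoms: N3, C2, C6, C8 and C9. Two bonds form, in both members alike: C2-C6 and C9-C8 are new bonds, present on the right-hand side and absent on the left. None of the bonded pairs of the left-hand side is lost. C6-C8 drops to a single bond, and C2-N3, drawn double on the left, drops to a single bond too. The formal charges are gone on the right-hand side. The one group that is changed stands on C2, an atom with two of these bond changes: a methyl group in the methyl member and an acetyl group, attached through its carbonyl carbon C4, in the acetyl member. On the left-hand side it sits on the double-bonded carbon of the ylide; on the right-hand side it sits on the ring carbon between N3 and C6.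

The reaction energies compared are electronic ones, for the gas phase; for both members the reaction energy is taken between the separate, relaxed molecules of the two sides, right-hand side less left-hand side; the four numbers rest on the structures optimised at B3LYP-D3(BJ)/def2-SVP; reaction energies are ranked with their signs, the more negative being the lower, and not ranked at 1.0 kcal/mol or less apart. For the reaction energy at M06-2X/def2-TZVP the calculation returns -69.5 kcal/mol for the methyl member and -55.2 kcal/mol for the acetyl member; the difference comes to 14.3 kcal/mol, and the lower value belongs to the methyl member. The reaction energies at ωB97M-V/def2-TZVP are -73.5 kcal/mol (the methyl member) and -59.2 kcal/mol (the acetyl member): a difference of 14.3 kcal/mol, and the methyl member lies lower. The difference, the acetyl member's reaction energy less the methyl member's, is itself a reaction energy: that of a formal exchange, the acetyl member's reaction run forwards and the methyl member's run backwards. The methyl member's reaction energy shifts by -4.0 kcal/mol between M06-2X/def2-TZVP and ωB97M-V/def2-TZVP; the acetyl member's shifts by -4.0 kcal/mol; the difference is +14.3 kcal/mol both times: unchanged to the tenth. The count for this class covers 603 pairs built from 487 reactions: 0.3 kcal/mol is the median size of a difference's change, 4.4 kcal/mol that of a reaction energy's shift; in eight pairs out of ten the change is 0.7 kcal/mol or less; ranking is possible at M06-2X/def2-TZVP for 473 pairs: at ωB97M-V/def2-TZVP the ranking comes out the same in 445, opposite in none, too close to call in 28; this pair is one of the pairs counted for the class. Looking ahead to the next pair of this class, no correction is applied: the difference at M06-2X/def2-TZVP is taken over at ωB97M-V/def2-TZVP, and eight times out of ten that misses by 0.7 kcal/mol or less; of the 473 ranked pairs the ranking survives in 445; for a single reaction energy the median shift is 4.4 kcal/mol: at least twice a difference's 0.3 kcal/mol; what is measured is the change of level, not the error of either level. In this pair the difference is the same to the tenth at both settings, within the rule's 0.7 kcal/mol; the methyl member stays the lower member, at M06-2X/def2-TZVP and at ωB97M-V/def2-TZVP.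

How often such an estimate holds was counted on some computed cases of the class; for further cases it may hold less often.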